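Which bonds change in this step? `[Rh+2:3]<-1<-2<-3<-4([O:6]C(C)=[O:1])(<-[c]5([c]1([c-]2(C)[c]4([c]35C)C)C)C)<-[n:4]1ccccc1-c1[cH:5]cc(s1)-c1csc(n1)Nc1cc(SC)ccc1>>[Rh+2:3]<-1<-2<-3<-4<-5([c:5]6c(sc(c6)-c6nc(sc6)Nc6cc(ccc6)SC)-c6[n:4]1cccc6)(<-[c]1(C)[c]2(C)[c]5(C)[c-]3(C)[c]14C)<-[O:6]=C([OH:1])C` As drawn, Rh3-C5 and H5-O1 form, and C5-H5 breaks. In kind, the step is a metalation of an aromatic carbon by rhodium, with the proton passed to a bound carboxylate. An arrow in the drawing shows a ligand atom that lends electrons to the metal, and neighbouring carbons with arrows are held side-on as one unit. A neural network potential named OrbMol v2 gave the energies and coordinates. The ligands of Rh3 at the start include pentamethylcyclopentadienyl and acetate. The acetate holds Rh3 through O6, and the pyridine nitrogen N4 sits on the metal as well, its ring joined to the thiophene that carries C5. At the start C5 is within reach of Rh3, a contact that is not drawn. The start is the form with one carboxylate arm free, and the cost of getting there from the chelate is left out. The whole bears one positive charge overall, with no counterion.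

The forecaster saw the kind of step, the drawing and a short note on the start, and no number. It took the metal for a cationic, electron-poor centre, and reasoned that the chelating N4 brought C5 right up to Rh3 while the free O1 pointed toward H5. It judged the start already organised, with the cost of opening a two-oxygen acetate paid or absent, and C5-H5 already activated by contact with the metal. All that remained, it thought, was a short proton shift across a six-membered arrangement, helped by an electron-rich thiophene carbon and a fairly acidic hydrogen, so it looked for a small barrier. It saw little strain in the new five-membered ring, only some crowding of the acetate by the methyl-laden ring. With acetic acid kept on the metal through its carbonyl oxygen and a strong rhodium-carbon bond, it placed the end modestly downhill. It pictured a concerted saddle point, with the metal-carbon bond nearly formed, the carbon-hydrogen bond well stretched and the proton roughly midway to O1.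

OrbMol v2 aims to copy ωB97M-V/def2-TZVPD; a small network trained at this level on similar steps corrected the electronic energies. Electronic energies hold no zero-point energy, while a hydrogen moves in this step. Gas-phase electronic energy is meant, measured from the starting form. The path climbs to a saddle point 11.2 kcal/mol above the start. The path began from one starting conformer. The guess of 8.0 kcal/mol for the barrier lay 3.2 kcal/mol too low. The step ends 3.1 kcal/mol below its start, and that leaves an activation barrier of 14.3 kcal/mol for the way back. For end minus start the guess came to -5.0 kcal/mol, 1.9 kcal/mol too low.

Now follow the atoms. Rh3-C5 goes from 2.52 Å at the start to 2.20 Å at the saddle point and to 2.03 Å at the end. On Rh3-C5 in the transition state the forecaster offered 2.18 Å, which is 0.02 Å too short. C5-H5 is 1.08 Å at the start and 1.34 Å in the transition structure. On C5-H5 at the transition state the forecaster named 1.33 Å, which is 0.01 Å too short. At the transition state H5-O1 is 1.30 Å, at the end 0.98 Å. The angle C5-H5-O1 is 168° in the transition state. At the saddle point Rh3-N4 is 2.11 Å; it is 2.13 Å at the start and 2.11 Å at the end. The new five-membered ring holds Rh3, N4 and C5, and at the transition state the angle N4-Rh3-C5 is 78°, at the end 79°. The angle O6-Rh3-C5 measures 100° in the transition state. At the end the new acid stays on the metal through its carbonyl oxygen, O6, while O1 carries the former H5. Rh3-O6 is 2.06 Å at the start, 2.10 Å in the transition state and 2.18 Å at the end.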